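Student: How high is the barrier for closing this four-membered ring, and what does the saddle point look like?

Let us begin with what the forecaster could see. It had the two reactants, `C/[CH:3]=[CH:7]/N` and `N[CH:5]=[O:4]`, the product `C[C@H:3]1[O:4][C@@H:5](N)[C@@H:7]1N`, the list of bonds that change, and the level and medium of the calculation. It had no energy, no length and no bond order.

The drawn structures say this much. C7-C5 forms and C3-O4 forms, and these two new bonds close a ring of four atoms: C3, O4, C5 and C7. C7-C3 drops to a single bond, and C5-O4 drops to a single bond. C7 carries an amino group, C3 carries a methyl group, and C5 carries the amide nitrogen.

Now the reasoning. The forecaster reasoned that two pi systems should overlap poorly in the shape that a four-membered ring demands. It thought that the transition state would be reached only after distortion of both reactants, so the barrier should be high. The forecaster argued that the amino group on C7 would push electron density toward C3, so C3 would be the carbon suited to attack an electrophile. In the forecaster's view the polarities would then be mismatched at both new bonds, and it expected a balanced transition state with both bonds partly made. The forecaster judged that the amide nitrogen would leave C5 a weaker electrophile, so charge transfer should offer no help. It thought that the product would not be especially stable, so the transition state would not be pulled toward the reactant side. From this it guessed a central position, and it expected the carbon-oxygen bond to be the shorter of the two forming bonds.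

Now the calculation, geometry before energy. The saddle point has C7-C5 at 1.99 Å and C3-O4 at 1.98 Å at the transition state. A word on definitions comes next: the bond orders are of Wiberg's kind, in the IAO basis and the charges are IAO charges, at B3LYP-D3(BJ)/def2-SVP on the data set's geometries. The forming bonds show a bond order of 0.44 for C7-C5 at the transition state and a bond order of 0.37 for C3-O4. On how much of the change each has made: C7-C5 stands at 46% of its change in bond order, and C3-O4 stands at 39% of its change in bond order. For the pair, the two forming bonds have made 43% of their change in bond order on average. The two former double bonds show a bond order of 1.23 for C7-C3 and a bond order of 1.21 for C5-O4. The charges at the carbonyl atoms are a charge of -0.59 e on O4 and a charge of 0.32 e on C5.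

For the energies a convention is needed: barriers are counted from the separate reactants, each as the data set optimised it on its own; unless something else is named they are given in electronic energy, in the gas phase, at B3LYP-D3/TZVP. The energies are the RGD1 data set's own, at B3LYP-D3/TZVP; the set assigned the saddle point to this reaction with a trained classifier and reports no path followed from it at a DFT level; bond orders and charges are ours, at B3LYP-D3(BJ)/def2-SVP on the data set's geometries. The calculation gives a barrier of 62.9 kcal/mol in electronic energy at B3LYP-D3/TZVP in the gas phase (above the separate reactants, each as the data set optimised it on its own). For the two sides it gives a reaction energy of 13.5 kcal/mol in electronic energy at B3LYP-D3/TZVP in the gas phase (between the molecules of the two sides, each as the data set optimised it on its own). For the back reaction it gives a 49.4 kcal/mol reverse barrier in electronic energy at B3LYP-D3/TZVP in the gas phase (above the product as the data set optimised it on its own).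

That leaves the verdicts, item by item. On the position of the saddle point: the blind forecast that the transition state would be central holds: the saddle point is central. On the carbon-oxygen distance: the blind forecast of 2.00 Å for C3-O4 at the transition state came out 0.02 Å too long, which counts as a hit. On the carbon-carbon distance: the forecast of 2.25 Å for C7-C5 came out 0.26 Å too long. On the height of the barrier: the blind forecast of 38.0 kcal/mol for the barrier in electronic energy at B3LYP-D3/TZVP in the gas phase (above the separate reactants, each as the data set optimised it on its own) came out 24.9 kcal/mol too low.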